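The forecaster had before it only the two drawn molecules, the list of bonds that change, and the level and medium of the calculation to come. It had no energy, no geometry and no bond order. The whole reaction reads `C[C:6]#[N+:2][N-:4]c1ccccc1.C[C:8]#[C:5]CO>>C[c:6]1[n:2][n:4](-c2ccccc2)[c:8](C)[c:5]1CO`, and partner A is `C[C:6]#[N+:2][N-:4]c1ccccc1`, which bears N2, N4 and C6, and partner B is `C[C:8]#[C:5]CO`, which bears C5 and C8. In partner A the chain runs from C6 through N2 to N4; C6 carries a methyl group and N4 a phenyl group and the formal negative charge, while N2 carries the formal positive charge. In partner B the triple bond joins C8, which carries a methyl group, to C5, which carries the hydroxymethyl group. Two new bonds are needed for the product `C[c:6]1[n:2][n:4](-c2ccccc2)[c:8](C)[c:5]1CO`: C6-C5 forms and N4-C8 forms. They close a five-membered ring that holds two nitrogen atoms side by side.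

From these structures the forecaster reasoned toward a barrier. It thought that the methyl and hydroxymethyl groups would polarise the triple bond only weakly. The forecaster judged that neither partner carried a strongly activating group. It reasoned that substituents on both alkyne carbons would hamper the approach, and that the phenyl group on N4 would spread out the nitrogen lone pair and dampen its nucleophilicity. The barrier was therefore expected to be intermediate in size.

On the two lengths, the forecaster argued that the carbon end of the chain would be the better orbital partner for the alkyne. It expected the phenyl-bearing nitrogen to trail the carbon end. The contact at C6 should then be the shorter of the two at the saddle point. On the position of the transition state, the forecaster reasoned that a large release of energy should accompany the making of the ring. It expected, given that release and the long forming bonds, an early saddle point.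

The geometry comes first. The optimised saddle point has C6-C5 measuring 2.30 Å at the transition state. On this carbon-carbon contact, the forecast of 2.25 Å for C6-C5 is 0.05 Å shorter than the calculated value and counts as a hit. The second contact, between nitrogen and carbon, appears with N4-C8 measuring 2.53 Å. The forecast of 2.42 Å for N4-C8 is 0.11 Å shorter than the calculated value and counts as a hit. For scale, the ring once closed shows C6-C5 measuring 1.43 Å at the product end of the path and N4-C8 measuring 1.37 Å.

How far have the bonds come at that point? A convention is needed here: by bond order is meant the Wiberg bond order in the IAO basis, by charge the IAO charge, at B3LYP-D3(BJ)/def2-SVP. The calculation assigns a bond order of 0.22 for C6-C5 at the transition state and a bond order of 0.15 for N4-C8. The two multiple bonds of the partners stand at a bond order of 2.11 for C6-N2 and a bond order of 2.55 for C5-C8. Expressed as progress, on average the two forming bonds stand at 15% of their change in bond order. As to where the saddle point lies, the blind forecast that the transition state would be early holds: the transition state is early.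

The energies remain, and their convention is stated once: energies are given in electronic energy at ωB97M-V/def2-TZVP//B3LYP-D3(BJ)/def2-SVP in the gas phase, unless something else is named, and a barrier is counted from the complex of the two partners. Across the whole step the computed path has a reaction energy of -102.4 kcal/mol in electronic energy between the minima at the two ends of the path at ωB97M-V/def2-TZVP//B3LYP-D3(BJ)/def2-SVP in the gas phase. The climb to the saddle point comes out as a 12.6 kcal/mol barrier in electronic energy above the complex of the two partners at ωB97M-V/def2-TZVP//B3LYP-D3(BJ)/def2-SVP in the gas phase. For this quantity, the blind forecast of 14.0 kcal/mol for the barrier in electronic energy above the complex of the two partners at ωB97M-V/def2-TZVP//B3LYP-D3(BJ)/def2-SVP in the gas phase lies 1.4 kcal/mol over the calculated value and counts as a hit.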